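As drawn, the nitrile oxide `N#C[C:3]#[N+:6][O-:7]` has a cyano group on C3. C3 is joined to N6, which bears the formal positive charge, and O7 at the far end bears the formal negative charge. The alkene `CO/[CH:1]=[CH:5]/[N+](=O)[O-]` has a methoxy group on C1 and a nitro group on C5. The two partners can meet in two ways, and the paths take their names from where the nitro-bearing carbon C5 ends up. On the nitro-bearing carbon at oxygen path, C3-C1 and O7-C5 form and give `CO[C@@H:1]1[C:3](C#N)=[N:6][O:7][C@H:5]1[N+](=O)[O-]`, in which C5 holds the nitro group and the ring oxygen O7. On the nitro-bearing carbon at carbon path, C3-C5 and O7-C1 form and give `CO[C@H:1]1[O:7][N:6]=[C:3](C#N)[C@@H:5]1[N+](=O)[O-]`, in which C1 holds the methoxy group and O7, and the nitro-bearing C5 stands next to the cyano-bearing C3. On both paths C1-C5 drops to a single bond and C3-N6 to a double bond, and the reacting atoms form a ring of five atoms at the transition state. The paths share their atoms and differ in which end of the nitrile oxide reaches which alkene carbon.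

From the structures one would expect the cyano group on C3 to leave the nitrile oxide electron-poor, with its empty orbital concentrated on C3. The forecaster reasoned that O7 would be the more nucleophilic end. The forecaster reasoned that the methoxy group would push density toward C5 and would leave C1 electron-deficient. It reasoned that the leading orbital pairing should set C5 against C3 and O7 against C1. The forecaster argued that C1 would best stabilise developing positive character with its methoxy group, and it reasoned that this should already be felt in the forming bond. The rival arrangement would place O7 on the nitro-bearing C5 and would force the electron-poor C3 onto the electron-deficient C1. The forecaster expected that this mismatch would cost energy at the transition state, and it judged that the nitro-bearing carbon at carbon path would have the lower barrier, by the size of that cost.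

The level is ωB97M-V/def2-TZVP//B3LYP-D3(BJ)/def2-SVP in the gas phase and the energies are given in electronic energy, unless something else is named; a barrier is counted from the separated molecules. On the order of the two paths, the blind forecast that the nitro-bearing carbon at carbon path would have the lower barrier holds: the barrier in electronic energy above the separated molecules at ωB97M-V/def2-TZVP//B3LYP-D3(BJ)/def2-SVP in the gas phase on the nitro-bearing carbon at carbon path, 13.7 kcal/mol, is lower than that on the nitro-bearing carbon at oxygen path, 19.4 kcal/mol. The blind forecast of 3.0 kcal/mol for the gap by which the nitro-bearing carbon at carbon path would lie below the other, both barriers taken in electronic energy above the separated molecules at ωB97M-V/def2-TZVP//B3LYP-D3(BJ)/def2-SVP in the gas phase, came out 2.7 kcal/mol too small. In the comparison of the two saddle points, the nitro-bearing carbon at carbon path is favoured over the nitro-bearing carbon at oxygen path, of the paths computed, and the barrier in electronic energy above the separated molecules at ωB97M-V/def2-TZVP//B3LYP-D3(BJ)/def2-SVP in the gas phase of the nitro-bearing carbon at carbon path lies 5.7 kcal/mol below that of the nitro-bearing carbon at oxygen path.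

The next question is how far the ring closure has come at each transition state, read through the two forming bonds of each path. The bond orders are of Wiberg's kind, in the IAO basis, at B3LYP-D3(BJ)/def2-SVP. C3-C1 stands at 39% of its change in bond order at the transition state of the nitro-bearing carbon at oxygen path, and O7-C5 stands at 25% of its change in bond order. On the rival path, C3-C5 stands at 29% of its change in bond order at the transition state of the nitro-bearing carbon at carbon path, and O7-C1 stands at 19% of its change in bond order. Set side by side, the mean share of their change in bond order that the two forming bonds have made at the transition state of the nitro-bearing carbon at oxygen path, 32%, is larger than that at the transition state of the nitro-bearing carbon at carbon path, 24%. The transition state is early in both paths. As for the synchronicity, the synchronicity at the transition state of the nitro-bearing carbon at oxygen path, 0.78, and that at the transition state of the nitro-bearing carbon at carbon path, 0.79, are about the same.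

The two ring products differ in their connections, with C5 bonded to O7 in one and to C3 in the other. For the step as a whole, the reaction energy in electronic energy between the separate, relaxed molecules of the two sides at ωB97M-V/def2-TZVP//B3LYP-D3(BJ)/def2-SVP in the gas phase on the nitro-bearing carbon at oxygen path, -42.0 kcal/mol, is higher than that on the nitro-bearing carbon at carbon path, -47.0 kcal/mol. A final comparison returns to the barriers: the barrier in electronic energy above the separated molecules at B3LYP-D3(BJ)/def2-SVP in the gas phase on the nitro-bearing carbon at oxygen path, 16.2 kcal/mol, is higher than that on the nitro-bearing carbon at carbon path, 10.1 kcal/mol.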